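In the alkyne `CN(C)[C:8]#[C:5]C`, the triple bond runs between C8, which carries a dimethylamino group, and C5, which carries a methyl group. In the diazo compound `[CH2:6]=[N+:4]=[N-:7]`, the methylene carbon C6 is bonded to the central nitrogen N4, and N4 is joined to the terminal nitrogen N7; N4 bears the formal positive charge and N7 the formal negative one. The step is drawn as `[CH2:6]=[N+:4]=[N-:7].CN(C)[C:8]#[C:5]C>>CN(C)[C:8]1=[C:5](C)[N:7]=[N:4][CH2:6]1`. As drawn, from left to right, this step is a 1,3-dipolar cycloaddition of a diazo compound to an alkyne.

Two bonds form, C6-C8 and N7-C5. C6-N4 drops to a single bond, and C8-C5 goes from a triple bond as drawn on the left to a double bond as drawn on the right. The drawn product `C[C:5]1=[C:8](N(C)C)[CH2:6][N:4]=[N:7]1` holds a five-membered ring and no formal charges. In it the dimethylamino group stays on C8, which is now bonded to the methylene carbon C6, and the methyl group stays on C5, which is now bonded to N7. C6 and C8 start out in separate molecules, as do N7 and C5. The drawing leaves open how high the barrier stands and where on the path the transition state lies.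

From here on, here the level is B3LYP-D3(BJ)/def2-SVP in the gas phase, energies are told in electronic energy and a barrier is measured from the complex of the two partners, save where something else is named. Bond orders are Wiberg bond orders in the IAO basis and charges are IAO charges. The pairs to watch are C6 with C8 and N7 with C5. 3% into the stretch of the path in which the bonds change, the electronic energy at B3LYP-D3(BJ)/def2-SVP in the gas phase stands at 17.3 kcal/mol above the complex of the two partners; C6-C8 is 2.67 Å long (bond order 0.07), N7-C5 is 2.59 Å long (0.06).

Where does the transition state lie on the path that joins C6 to C8 and N7 to C5? 29% of the stretch of the path in which the bonds change lies before the transition state. How high is the barrier to forming C6-C8 and N7-C5? The computed path has a 23.4 kcal/mol barrier at B3LYP-D3(BJ)/def2-SVP in the gas phase, in electronic energy, above the complex of the two partners. Beside it stands a 24.5 kcal/mol barrier at ωB97M-V/def2-TZVP//B3LYP-D3(BJ)/def2-SVP in the gas phase, in electronic energy, above the complex of the two partners. How far have the two forming bonds, C6-C8 and N7-C5, come at the transition state? Early or late is judged here by the bond orders: on average the two forming bonds have come 24% of their way at the transition state (early under 40%, late over 60%), which makes it early; the place on the way, in per cent of the stretch, is a second measure. Along the path the bonds change in one stage.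

Beyond the transition state, the atoms to read are again C6 and C8, N7 and C5. 97% into the stretch of the path in which the bonds change, the electronic energy at B3LYP-D3(BJ)/def2-SVP in the gas phase stands at 40.5 kcal/mol below the complex of the two partners; C6-C8 is 1.57 Å long (bond order 0.98), N7-C5 is 1.53 Å long (1.03). The point at 97% of that stretch is not the path's end: its energy stands 11.9 kcal/mol above the minimum at the product end of the path. For the whole step the calculation gives a -52.4 kcal/mol reaction energy at B3LYP-D3(BJ)/def2-SVP in the gas phase, in electronic energy, between the minima at the two ends of the path.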